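The diene `[CH2:9]=[CH:1][C:6](=[CH2:8])C` carries a methyl group on C6, an inner carbon of its four-carbon chain, whose ends C8 and C9 are both methylene groups. Its partner `[CH2:4]=[C:7](Br)C=O` has a bromine atom and an aldehyde group on C7, while C4 is a plain methylene end.

What must happen? C9-C4 forms and C8-C7 forms, so a cyclohexene ring closes, giving `C[C:6]1=[CH:1][CH2:9][CH2:4][C@:7](Br)(C=O)[CH2:8]1`. C1-C6 rises to a double bond. C9-C1, C6-C8 and C4-C7 each drop to a single bond. At the saddle point the reacting atoms form a ring of six atoms, in the exo arrangement, with the aldehyde's carbonyl group s-cis to the C4-C7 double bond.

How high would one place the climb from the structures alone? The forecaster reasoned that the aldehyde group should take up electron density from the diene and so ease the addition. It thought that the bromine atom would add some inductive pull on the same carbon. The forecaster judged that the exo arrangement would cost a small stabilising overlap.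

And the energy of the whole reaction? The forecaster expected a strong release of energy from trading two pi bonds for two sigma bonds in a new ring. It reasoned that the lost conjugation at the quaternary carbon would take something off that release.

A convention comes before any energy: unless something else is named, an energy here is an electronic energy at ωB97M-V/def2-TZVP on geometries from B3LYP-D3(BJ)/def2-SVP in the gas phase, and a barrier is counted from the separated molecules. For this saddle point the calculation gives a 17.0 kcal/mol barrier in electronic energy above the separated molecules at ωB97M-V/def2-TZVP//B3LYP-D3(BJ)/def2-SVP in the gas phase. On the height of the climb: the blind forecast of 18.0 kcal/mol for the barrier in electronic energy above the separated molecules at ωB97M-V/def2-TZVP//B3LYP-D3(BJ)/def2-SVP in the gas phase lies 1.0 kcal/mol over the calculated value and counts as a hit. The blind forecast of -38.0 kcal/mol for the reaction energy in electronic energy between the separate, relaxed molecules of the two sides at ωB97M-V/def2-TZVP//B3LYP-D3(BJ)/def2-SVP in the gas phase lies 11.7 kcal/mol over the calculated value.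

What does the kind of energy do to the number? With vibrations included, the same saddle point has an 18.4 kcal/mol barrier in electronic energy with zero-point energy above the separated molecules at ωB97M-V/def2-TZVP//B3LYP-D3(BJ)/def2-SVP in the gas phase. Next comes an 18.0 kcal/mol barrier in enthalpy above the separated molecules at ωB97M-V/def2-TZVP//B3LYP-D3(BJ)/def2-SVP in the gas phase. The harmonic treatment then yields a 30.9 kcal/mol barrier in free energy (harmonic, 1 atm) above the separated molecules at ωB97M-V/def2-TZVP//B3LYP-D3(BJ)/def2-SVP in the gas phase.

The treatment of low modes after Grimme gives each vibration an entropy between that of a harmonic oscillator and that of a free rotor, closer to the rotor the softer the vibration, while zero-point energy and enthalpy stay harmonic. Treated that way, the step shows a 31.7 kcal/mol barrier in free energy (low modes after Grimme, 1 atm) above the separated molecules at ωB97M-V/def2-TZVP//B3LYP-D3(BJ)/def2-SVP in the gas phase. At the other standard state it shows a 29.9 kcal/mol barrier in free energy (low modes after Grimme, 1 M) above the separated molecules at ωB97M-V/def2-TZVP//B3LYP-D3(BJ)/def2-SVP in the gas phase.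

What do other levels say on the same geometries? Side by side, keeping the structures of the saddle point and of the minima on both sides as B3LYP-D3(BJ)/def2-SVP gave them, the barrier in electronic energy above the separated molecules in the gas phase is 9.1 kcal/mol at B3LYP-D3(BJ)/def2-SVP, 12.7 kcal/mol at M06-2X/6-31G(d), 10.0 kcal/mol at PBE0-D3(BJ)/def2-TZVP and 17.0 kcal/mol at ωB97M-V/def2-TZVP.

What does a surrounding medium change? For the polar medium, going from the gas phase to the SMD (solvation model based on density) continuum model of acetonitrile at B3LYP-D3(BJ)/def2-SVP, in electronic energy, moves the barrier, counted from the separated molecules, by 0.6 kcal/mol, which counts as about the same. For the other one, going from the gas phase to the SMD (solvation model based on density) continuum model of toluene at B3LYP-D3(BJ)/def2-SVP, in electronic energy, moves the barrier, counted from the separated molecules, by 0.1 kcal/mol, which counts as about the same.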